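Start with what sits around the reacting atoms in `[H]/[C-:3]=[NH+:2]/[CH:7](C=C)[CH:6]=[CH2:4]`. C7 is a carbon bonded to the nitrogen N2 and carrying two vinyl groups. One of them is the labelled pair C6 and C4, with C4 as the terminal methylene end. The other vinyl group bears no labels and appears again in the product. N2 carries a hydrogen and a formal positive charge, and it is double-bonded to C3, which carries one hydrogen and a formal negative charge. The chain C3, N2, C7, C6, C4 counts five atoms, so joining its two ends gives a transition state in which the reacting atoms form a ring of five.

The product is `[H]/[N:2]=[CH:3]/[CH2:4]/[CH:6]=[CH:7]/C=C`. Comparing the two drawings gives the list of changes. C3-C4 forms as a new carbon-carbon bond. C7-N2 breaks. C6-C4 drops to a single bond, and C7-C6 rises to a double bond. The new double bond stands next to the unlabelled vinyl group, so the product holds a diene, and the imine end is now attached through the methylene C4. The formal charges of the starting material are gone in the drawn product.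

Several things are open. How high is the climb? Where on the path does the top lie? Do the new bond and the breaking bond change together, or one after the other?

Two conventions are needed for what comes next. For the energies, what follows is electronic energy at B3LYP-D3(BJ)/def2-SVP in the gas phase wherever nothing else is named, with each barrier counted from the minimum at the reactant end of the path. For the bonding, the charges are IAO charges and the bond orders are of Wiberg's kind, in the IAO basis.

The place to begin is the reactant end of the path, with an eye on the gap between the two chain ends and on the link from C7 to nitrogen. There the calculation gives the following state of the molecule: 1% into the stretch of the path in which the bonds change, the electronic energy at B3LYP-D3(BJ)/def2-SVP in the gas phase stands at 7.9 kcal/mol above the minimum at the reactant end of the path; C3-C4 is 2.85 Å long (bond order 0.04), C7-N2 is 1.53 Å long (0.89).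

How high is the top? The calculation gives an 18.4 kcal/mol barrier in electronic energy above the minimum at the reactant end of the path at B3LYP-D3(BJ)/def2-SVP in the gas phase. With the second functional on the same geometries it gives a 25.2 kcal/mol barrier in electronic energy above the minimum at the reactant end of the path at ωB97M-V/def2-TZVP//B3LYP-D3(BJ)/def2-SVP in the gas phase. As to where the top lies, the calculation finds that the transition state comes at 37% of the stretch of the path in which the bonds change.

Beyond the top, the same two distances are again the thing to watch, along with the energy. On the product side the calculation finds that 74% into the stretch of the path in which the bonds change, the electronic energy at B3LYP-D3(BJ)/def2-SVP in the gas phase stands at -0.1 kcal/mol above the minimum at the reactant end of the path; C3-C4 is 2.01 Å long (bond order 0.70), C7-N2 is 2.29 Å long (0.12).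

That leaves the question of sequence between the two bonds, and the calculation finds that along the path C3-C4 lags behind C7-N2.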